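The groups at the reacting atoms can be read off the drawing of the step, `CC(C)O/C=[C:9]1\[CH2:5][C:3](=O)[O:6]1>>CC(C)OC=[C:9]=[CH2:5].O=[C:3]=[O:6]`. As drawn, from left to right, this step is a loss of carbon dioxide from a 4-alkylidene beta-lactone to an allene. The reactant, `CC(C)O/C=[C:9]1\[CH2:5][C:3](=O)[O:6]1`, is a single molecule holding a four-membered ring of three carbons and one oxygen. C3 is the carbonyl carbon of the lactone and bears the carbonyl oxygen outside the ring. O6 is the ring oxygen. C5 is a methylene carbon carrying two hydrogens. C9 is the ring carbon with the double bond to the alkene carbon outside the ring, and that alkene carbon bears one hydrogen and an isopropoxy group. The product side has two molecules. One is the allene `[CH2:5]=[C:9]=COC(C)C`, in which C9 is the middle carbon, C5 is the methylene end, and the isopropoxy group stands on the opposite end. The other is carbon dioxide, `O=[C:3]=[O:6]`, whose carbon is C3 and whose oxygens are O6 and the former carbonyl oxygen. Two bonds break, C5-C3 and O6-C9. C5-C9 rises to a double bond. C3-O6 rises to a double bond. No bond joins two atoms that were unconnected in the reactant. The two reaction energies told here are taken between the separate, relaxed molecules of the two sides, as the product side's energy less the reactant side's; the geometries, the harmonic frequencies and the energies all come from one level, B3LYP-D3(BJ)/def2-SVP in the gas phase; the class is one in which one molecule becomes two; free energies are for ideal gases at 298.15 K, each species at 1 atm; the entropy term of a correction is minus that temperature times the change of entropy, so a loss of entropy gives it a plus sign. This step's reaction energy: -0.8 kcal/mol in electronic energy, -14.1 kcal/mol in free energy; the correction is -13.3 kcal/mol. By itself the entropy term is -11.4 kcal/mol: each of the two products has translation and rotation of its own, where the one reactant had a single share; zero-point energy and thermal enthalpy make up the other -1.9 kcal/mol of the correction. Whatever the class, over 8,900 computed steps in which one molecule becomes two, the largest with 27 non-hydrogen atoms, the median of the corrections is -15.2 kcal/mol and four in five fall between -17.1 kcal/mol and -13.4 kcal/mol; so the rule by the count of molecules reads, for a step of no known class: its electronic reaction energy less 15.2 kcal/mol, with 1.9 kcal/mol as the margin. The margin is too narrow for some kinds of splitting, though, which take off about 18 kcal/mol. In this class by itself 62 steps are counted: a median correction of -14.1 kcal/mol, with four in five from -14.3 kcal/mol to -13.6 kcal/mol; this step's own correction lies over that range. The class's rule gives a further step's reaction energy in free energy as its electronic reaction energy less 14.1 kcal/mol, and its margin is 0.5 kcal/mol, and at least four in five of the counted corrections lie that near the median; the margins told here describe the correction's spread, not the reaction energy's accuracy. The rule by the count of molecules, worked on this step, gives -16.0 kcal/mol where the calculation has -14.1 kcal/mol: 1.9 kcal/mol apart, inside that rule's margin of 1.9 kcal/mol. By the class's rule the estimate is -0.8 kcal/mol less 14.1 kcal/mol, or -14.9 kcal/mol: a gap of 0.8 kcal/mol to the computed -14.1 kcal/mol, outside that rule's margin of 0.5 kcal/mol; on this step the class's rule is the closer of the two.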